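I begin with the drawing: `c1(C)c(c(no1)C)/[CH:4]=[CH:6]/C(=O)/C=C/c1c(noc1C)C.C[S-:5]>>C(/C(=[CH:6]\[C@H:4]([S:5]C)c1c(C)onc1C)[O-])=C\c1c(onc1C)C`.

The forecaster thought of a soft thiolate anion attacking the beta carbon C4 of a cross-conjugated dienone. It reasoned that charge would move through C6 onto the carbonyl oxygen to give an enolate. The forecaster was shown the drawings, the changing bonds, the method and what was asked, but no number.

The drawing shows a conjugate addition of a thiolate to an unsaturated carbonyl compound.

I read the two sides for myself. In the reactants the formal negative charge sits on S5. In the product it sits on the oxygen. Between the two sides C4-S5 forms, C4-C6 drops to a single bond, the bond from C6 to the carbonyl carbon rises to a double bond and the carbonyl's carbon-oxygen bond drops to a single bond.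

Now the barrier. The forecaster reasoned that the main cost would be moving charge out of a well-stabilised sulfur anion into the substrate. It thought the conjugation between the C4-C6 double bond, the isoxazole ring and the carbonyl group would be given up too. It assumed that the thiolate would rest against polarised carbon-hydrogen bonds on the vinyl and methyl groups. It reasoned that this contact would add somewhat to the barrier. On the other side, it judged the substrate a good acceptor. It mistakenly expected the second vinyl isoxazole arm and the electron-poor isoxazole ring to spread the developing charge, which resonance in the enolate shares only between C6 and the oxygen. It expected the enolate to stay conjugated with the remaining alkene. It thought the isoxazole on C4 would make that carbon a little less accessible. The forecaster concluded with one figure for the barrier.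

Next, the forming bond. The forecaster reasoned that the large radius of sulfur and its diffuse charge would place C4-S5 well beyond its final length at the saddle point. It guessed one length for that bond.

Time for numbers. The origin of both energies and geometries is OrbMol v2, which is a neural network potential. The potential was built to copy ωB97M-V/def2-TZVPD. Geometries and energies both include a correction from a small network taught on like steps at the potential's target DFT level. The zero is the partners' complex, with gas-phase electronic energy.

I take the energy of the saddle point now. The calculation gives a 3.0 kcal/mol barrier for this step. The blind guess of 6.0 kcal/mol for the barrier came out 3.0 kcal/mol too high. A single arrangement and conformer of the partners was followed, and a lower one may exist.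

I note the energy of the whole step and move on. The two sides are separated by a 1.9 kcal/mol reaction energy between the two end minima.

Now the bonds. The charges and the Wiberg bond orders are those of GFN2-xTB. The saddle point has C4-S5 with a bond order of 0.44 in the transition structure and C4-C6 with a bond order of 1.40.

One question remains, the length of the new bond. The calculation gives C4-S5 of length 1.98 Å at the path's end and C4-S5 measuring 2.31 Å at the saddle. The forecast of 2.45 Å for C4-S5 came out 0.14 Å too long. In one direction, forward or back, the barrier is near the error of the method. The saddle point lies below the separated partners.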